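`CC[C@:6](c1ccoc1)([C:2](=[O:4])[O-:7])[N+:9](=O)[O-:5]`

Look at the drawing before any number. C6 is a stereocentre that carries four different groups: an ethyl chain, a furan ring, a nitro group bonded through N9, and a carboxylate bonded through C2. No hydrogen sits on C6. The furan ring is bonded to C6 through a ring carbon that does not touch the ring oxygen. C2 carries O4, drawn double, and O7, drawn single with the negative charge. N9 carries a positive charge, O5 beside it is drawn with a negative charge, and the remaining oxygen of the nitro group is drawn double.

Here is the step as drawn, left to right: `CC[C@:6](c1ccoc1)([C:2](=[O:4])[O-:7])[N+:9](=O)[O-:5]>>CC/[C:6](c1ccoc1)=[N+:9](\[O-])[O-:5].[C:2](=[O:4])=[O:7]`.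

As drawn, from left to right, this step is a loss of carbon dioxide from a nitroacetate anion.

Read the two sides against each other. One bond breaks, C2-C6. C2 goes off with O4 and O7 as carbon dioxide, `[O:4]=[C:2]=[O:7]`, and in that molecule O7-C2 rises to a double bond. The other fragment is `CC[C:6](c1ccoc1)=[N+:9]([O-])[O-:5]`. In it C6-N9 rises to a double bond, and C6 holds three groups: the ethyl chain, the furan ring and N9. The double bond from N9 to the unlabelled nitro oxygen drops to a single bond, both oxygens on N9 are drawn with a negative charge, and N9 keeps its positive one. The drawing stops there: it holds no energies.

The setting, unless another is named: electronic energy, B3LYP-D3(BJ)/ma-def2-SVP (with p functions on hydrogen), a conductor-like polarizable continuum model of water, with a barrier measured from the minimum at the reactant end of the path; the geometries were optimised in that medium too. Charges are IAO charges and bond orders are Wiberg bond orders in the IAO basis.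

The bond to watch is C2-C6. Two carbons share it: C2 on the carboxylate side and C6 on the side of the furan ring. In the calculation, 25% of the way along the stretch of the path in which the bonds change, the electronic energy at B3LYP-D3(BJ)/ma-def2-SVP (with p functions on hydrogen) in a conductor-like polarizable continuum model of water lies 4.3 kcal/mol above the minimum at the reactant end of the path; C2-C6 measures 1.81 Å (bond order 0.65).

At what point of the stretch does C2-C6 reach the midpoint of its change? C2-C6 has made half of its change by 48% of the stretch of the path in which the bonds change.

Where does the transition state lie? 59% of that stretch lies before the transition state.

How high is that transition state? The calculation puts the top at an 8.3 kcal/mol barrier at B3LYP-D3(BJ)/ma-def2-SVP (with p functions on hydrogen) in a conductor-like polarizable continuum model of water, in electronic energy, above the minimum at the reactant end of the path. Beside it stands a 13.4 kcal/mol barrier at ωB97M-V/def2-TZVP//B3LYP-D3(BJ)/ma-def2-SVP (with p functions on hydrogen) in a conductor-like polarizable continuum model of water, in electronic energy, above the minimum at the reactant end of the path.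

How far has the bond change come at the transition state? Judged by how far the bond change has come at the transition state, 64% (under 40% early, over 60% late), the transition state is late; the per cent of the stretch says where it lies on the way, which is another measure. Along the path the bonds change in one stage.

Now back to C2 and C6, the two carbons that part. Then, in the calculation, 74% of the way along the stretch of the path in which the bonds change, the electronic energy at B3LYP-D3(BJ)/ma-def2-SVP (with p functions on hydrogen) in a conductor-like polarizable continuum model of water lies 7.5 kcal/mol above the minimum at the reactant end of the path; C2-C6 measures 2.32 Å (bond order 0.17).

The path goes on beyond the point at 74% of that stretch: the energy there is still 7.0 kcal/mol above the minimum at the product end of the path. The whole step carries a reaction energy of 0.5 kcal/mol at B3LYP-D3(BJ)/ma-def2-SVP (with p functions on hydrogen) in a conductor-like polarizable continuum model of water, in electronic energy, between the minima at the two ends of the path.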